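Notes to self on this one. The forecaster could see the structures, the bonds that change, the level and the medium. It could see no number from the calculation: no energy, no length, no bond order.

The step as drawn: `[CH3:6][OH:4].COC[C:1](c1ccccn1)=[O:2]>>[CH2:6]=[O:4].COC[C@H:1](c1ccccn1)[OH:2]`.

As drawn, from left to right, this step is an uncatalysed transfer of two hydrogens from an alcohol to a carbonyl group.

Partner A is `[CH3:6][OH:4]`, which bears O4, H6, C6 and H4, and partner B is `COC[C:1](=[O:2])c1ccccn1`, which bears C1 and O2.

Reading the drawing: the carbonyl carbon C1 bears a pyridine ring, joined through the ring carbon next to nitrogen, and a methoxymethyl group. H6 leaves C6 and H6-C1 forms. H4 leaves O4 and H4-O2 forms. C6-O4 rises to a double bond and C1-O2 drops to a single bond.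

The forecaster pictured both hydrogens travelling through one cyclic arrangement of C6, O4, H4, O2, C1 and H6. It reasoned that only the geometry of the encounter complex would organise this. It argued that the pyridine nitrogen and the methoxymethyl oxygen should pull electron density away from C1, and that this should lower the cost of the new bond to hydrogen. The forecaster judged partner A a poor source of hydride, since formaldehyde would have no substituents to stabilise positive character at C6. It expected the donor side to push the barrier up, and it expected the ketone side to temper it somewhat.

For the shape of the saddle point, the forecaster reasoned that making formaldehyde should cost about what reducing the ketone returns, so the transition state should sit near the middle of the path. The hydride transfer was thought to be the harder event. The forecaster expected H6 to stand roughly equidistant between C6 and C1. It reasoned that the carbonyl oxygen should be basic enough to draw H4 in, so that H4 should already be fairly close to O2.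

Is there anything between the two ends of the path? The path runs in one stage.

Now the energy, beginning with what each partner pays to reach the transition state. Unless something else is named, an energy here is an electronic energy at ωB97M-V/def2-TZVP on geometries from B3LYP-D3(BJ)/def2-SVP in the gas phase, and a barrier is counted from the complex of the two partners. Split by partner, the 53.3 kcal/mol of electronic energy to distort partner A, the 17.9 kcal/mol of electronic energy to distort partner B and the electronic interaction energy of -48.0 kcal/mol between them add up to the barrier of 23.2 kcal/mol in electronic energy above the separated molecules at B3LYP-D3(BJ)/def2-SVP in the gas phase. The electronic distortion energy of partner B at B3LYP-D3(BJ)/def2-SVP in the gas phase, 17.9 kcal/mol, is smaller than that of partner A, 53.3 kcal/mol.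

The barrier itself comes out as a 37.1 kcal/mol barrier in electronic energy above the complex of the two partners at ωB97M-V/def2-TZVP//B3LYP-D3(BJ)/def2-SVP in the gas phase. The blind forecast of 39.0 kcal/mol for the barrier in electronic energy above the complex of the two partners at ωB97M-V/def2-TZVP//B3LYP-D3(BJ)/def2-SVP in the gas phase was 1.9 kcal/mol too high, which counts as a hit.

For the balance of the whole step, next comes a reaction energy of 6.6 kcal/mol in electronic energy between the minima at the two ends of the path at ωB97M-V/def2-TZVP//B3LYP-D3(BJ)/def2-SVP in the gas phase. At this level and between these minima, the step is more uphill than the near balance that the forecaster expected.

On to the geometry, taking H6 on its way across. The calculation starts from H6-C6 measuring 1.11 Å at the reactant end of the path and has H6-C6 measuring 1.33 Å at the transition state. On the receiving carbon, the path ends with H6-C1 measuring 1.11 Å at the product end of the path, and the transition state has H6-C1 measuring 1.34 Å at the transition state. The forecast of 1.40 Å for H6-C1 was 0.06 Å too long, which counts as a hit.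

Then H4. The path starts from O4-H4 measuring 0.97 Å at the reactant end of the path and the transition state has O4-H4 measuring 1.24 Å at the transition state. At the receiving oxygen, the path ends with H4-O2 measuring 0.97 Å at the product end of the path, and the transition state has H4-O2 measuring 1.15 Å at the transition state. The forecast of 1.20 Å for H4-O2 was 0.05 Å too long, which counts as a hit.

Next, the electronic side of the same structure. The bond orders are of Wiberg's kind, in the IAO basis and the charges are IAO charges, at B3LYP-D3(BJ)/def2-SVP. The bond order of H6-C6 at the transition state, 0.47, is larger than that of O4-H4, 0.39. The bond order of H6-C1 at the transition state, 0.44, and that of H4-O2, 0.49, are about the same. The two heavy-atom bonds stand with C6-O4 with a bond order of 1.35 at the transition state and C1-O2 with a bond order of 1.26.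

Charge and orbitals come next. Partner A has given up 0.22 e of charge at the transition state, and partner B has taken up 0.22 e of charge at the transition state. The gap from the HOMO of partner A to the LUMO of partner B at B3LYP-D3(BJ)/def2-SVP, 5.3 eV, is smaller than the gap from the HOMO of partner B to the LUMO of partner A at B3LYP-D3(BJ)/def2-SVP, 8.1 eV.

Last question: how far has each bond come? H6-C6 has made 51% of its change in bond order at the transition state, and H6-C1 has made 48% of its change in bond order. At the transition state, H6-C6 and H6-C1 are about equally far along. O4-H4 has made 57% of its change in bond order at the transition state, and H4-O2 has made 58% of its change in bond order. At the transition state, H4-O2 and O4-H4 are about equally far along. Along the path H4-O2 and H6-C1 change together. On average the four forming and breaking bonds stand at 53% of their change in bond order at the transition state. The blind forecast that the transition state would be central holds: the transition state is central.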